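What is there to go on before any number exists? The forecaster could see the drawn structures, the bonds marked as changing and the question asked, but no computed energy and no computed length. The reaction as drawn is `c1c(Cl)cc(cc1Oc1ccnc(N2CCN(C(c3c[c:4](ccn3)[Cl:8])=O)CC2)n1)Cl.c1c[c:7](ccc1)[O-:6]>>n1c(Oc2cc(cc(c2)Cl)Cl)ccnc1N1CCN(C(=O)c2ncc[c:4]([O:6][c:7]3ccccc3)c2)CC1.[Cl-:8]`.

In the substrate, C4 of the pyridine ring bears Cl8. In the phenoxide, O6 is bonded to C7 and carries the negative charge. As drawn, C4-O6 forms and C4-Cl8 breaks. The step is an attack of an anion at an aromatic carbon that carries a halogen.

What can be argued from that much? The forecaster reasoned that the ring nitrogen could take up the negative charge brought in by attack at C4. It judged chloride a good leaving group and expected a single transition state with no deep addition intermediate. The forecaster reasoned that phenoxide was a delocalised and fairly weak nucleophile, so the new bond should be formed late. It expected oxygen to be substantially bound to C4 in the transition structure and the carbon-chlorine bond to be clearly stretched.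

And the height of the barrier? The forecaster thought a bare anion should attack readily. It reasoned that contacts with ring and piperazine hydrogens would stabilise the anion before attack and that these contacts would be partly lost once charge moved into the pyridine ring. It also expected the spread-out charge of phenoxide and the disturbance of the pyridine ring to add to the barrier.

Now the calculation, and any energy needs its terms fixed before it can be judged. Barriers count from the partners' complex, as gas-phase electronic energy, if nothing else is said. The neural network potential OrbMol v2 yielded the energies and geometries.

How high is the barrier of this step? The calculation finds a 21.8 kcal/mol barrier. The blind guess of 15.0 kcal/mol for the barrier turned out 6.8 kcal/mol too low. What of the energy of the products? The step comes with a -7.9 kcal/mol reaction energy between the path's two minima, where the products remain together as one complex. The barrier belongs to a single starting conformer.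

The bonds come next, and their numbers need a definition. Wiberg bond orders and charges come from GFN2-xTB.

Where does the new bond stand at the transition state? The computed structure has C4-O6 measuring 1.79 Å at the saddle. The guess of 1.90 Å for C4-O6 was 0.11 Å too long. The same structure shows C4-O6 with a bond order of 0.50. For comparison, the product has C4-O6 measuring 1.36 Å at the product end.

O6 has a second bond to ask about, the one to C7. The saddle point has C7-O6 with a bond order of 1.21 at the saddle point.

What has happened to the charge of the two reacting molecules? The substrate has taken up charge at the saddle point, and the phenoxide has given up charge at the transition state.

That leaves the bond to chlorine, and judging it requires a reference. The reactant side supplies one, with C4-Cl8 measuring 1.74 Å at the start of the path. The saddle point shows C4-Cl8 with a bond order of 0.87 at the transition state. Its geometry has C4-Cl8 measuring 1.81 Å in the transition state. The forecast of 2.05 Å for C4-Cl8 was 0.24 Å too long. The potential aims to copy ωB97M-V/def2-TZVPD. The energy of the saddle point was lowered by three tenths of a kcal/mol, to match DFT on like steps.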